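`Fc1cc(F)cc([C@H:4]2[CH:2]=[CH:6][S:3]2)c1`

A phenyl ring with fluorine atoms at both meta positions and one hydrogen sit on C4, a stereocentre as drawn, in the reaction `Fc1cc(F)cc([C@H:4]2[CH:2]=[CH:6][S:3]2)c1>>Fc1cc(F)cc(/[CH:4]=[CH:2]/[CH:6]=[S:3])c1`. The step drawn here, read from left to right, is a four-electron ring opening of a 2H-thiete. In the reactant, C4 is bonded to S3 and C2 and closes a four-membered ring with C2, C6 and S3. The ring holds a double bond between C2 and C6, and each of these two carbons bears one hydrogen. S3 bears no substituent and has two single bonds in the ring, one to C4 and one to C6. S3-C4 breaks, and the ring opens to a chain. S3-C6 rises to a double bond. C2-C4 rises to a double bond. C6-C2 drops to a single bond. The product is an open-chain thioaldehyde with S3 as the terminal atom of the chain, and the new double bond at C4 is drawn with E geometry. Geometries from B3LYP-D3(BJ)/def2-SVP; on them electronic energies in the gas phase, barriers from the reactant at its lowest located minimum. -0.2 kcal/mol: by so much this step's barrier moves from B3LYP-D3(BJ)/def2-SVP, 15.7 kcal/mol, to B3LYP-D3(BJ)/def2-TZVP, 15.5 kcal/mol. Computed alike, 106 steps of its class show a median move of 0.0 kcal/mol; the middle eight tenths reach from -0.3 kcal/mol to +0.6 kcal/mol: this step lies inside that span. At 0.0 kcal/mol the class's median move adds little, so the allowance matters most; what carries over to a next step computed alike is the barrier at B3LYP-D3(BJ)/def2-SVP plus the class's median, with an allowance of 0.6 kcal/mol, as an estimate of the barrier at B3LYP-D3(BJ)/def2-TZVP: no fewer than eight of ten counted steps lay within the allowance. If nothing is added, this step's barrier at B3LYP-D3(BJ)/def2-SVP is 0.2 kcal/mol off the one at B3LYP-D3(BJ)/def2-TZVP; the median puts the sum at 15.7 kcal/mol, a distance of 0.2 kcal/mol: within the allowance. This step belongs to the 106 steps counted. On the same geometries the more reliable ωB97M-V/def2-TZVP gives this step a barrier of 23.4 kcal/mol.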